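Two bonds have to be made in `CC(=O)/[C:8](C)=[S+:4]/[O-:9].C[C:6]#[C:7]Br>>CC(=O)[C@:8]1(C)[S:4][O:9][C:7](Br)=[C:6]1C`: C8-C6 and O9-C7. Nothing is drawn as broken outright. C8-S4 drops to a single bond, and C6-C7 goes from a triple bond to a double bond. The step drawn here, read from left to right, is a 1,3-dipolar cycloaddition of a sulfine (a thiocarbonyl oxide) to an alkyne. This sulfine has two forms, and this step starts from the one with the larger group on carbon across from the oxygen; its barrier and reaction energy count from that form alone.

C8 carries a methyl group and an acetyl group, C6 a methyl group and C7 the bromine. So C8 ends up tied to the carbon with the methyl group, and O9 to the carbon with the bromine. The product is a ring of five atoms: C8, S4, O9, C7 and C6. In the calculation, the reacting atoms at the saddle point form a ring of five atoms, and the carbonyl group on C8 is s-trans.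

Anyone planning this step wants to know how high the barrier is. And how far does that number differ from level to level?

The saddle point and the minima on both sides were optimised at B3LYP-D3(BJ)/def2-SVP in the gas phase, and every other level here is a single point on those geometries. Energies are given in electronic energy at B3LYP-D3(BJ)/def2-SVP in the gas phase and a barrier is counted from the separated molecules, unless something else is named. The first single point keeps the basis set and drops the dispersion correction. From B3LYP-D3(BJ)/def2-SVP to B3LYP/def2-SVP//B3LYP-D3(BJ)/def2-SVP the barrier, counted from the separated molecules, rises by 10.3 kcal/mol; both barriers are in electronic energy in the gas phase. The second keeps the functional and changes the basis set. From B3LYP-D3(BJ)/def2-SVP to B3LYP-D3(BJ)/def2-TZVP//B3LYP-D3(BJ)/def2-SVP the barrier, counted from the separated molecules, rises by 7.4 kcal/mol; both barriers are in electronic energy in the gas phase.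

How high, then, is the barrier at each level? With the saddle point and the minima on both sides kept as optimised at B3LYP-D3(BJ)/def2-SVP, the barrier in electronic energy above the separated molecules in the gas phase comes to 16.5 kcal/mol at B3LYP-D3(BJ)/def2-SVP, 26.8 kcal/mol at B3LYP/def2-SVP and 23.9 kcal/mol at B3LYP-D3(BJ)/def2-TZVP.

The same three levels also price the whole step, from the two starting molecules to the ring. The calculation gives a reaction energy that comes to -61.2 kcal/mol between the separate, relaxed molecules of the two sides, in electronic energy at B3LYP-D3(BJ)/def2-SVP in the gas phase. Beside it stands a reaction energy that comes to -51.0 kcal/mol between the separate, relaxed molecules of the two sides, in electronic energy at B3LYP/def2-SVP//B3LYP-D3(BJ)/def2-SVP in the gas phase. The third figure is a reaction energy that comes to -43.8 kcal/mol between the separate, relaxed molecules of the two sides, in electronic energy at B3LYP-D3(BJ)/def2-TZVP//B3LYP-D3(BJ)/def2-SVP in the gas phase.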